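How high is the barrier of this step, and how much does that depend on the kind of calculation?

Start with what sits on the reacting atoms in `Brc1ccc(-[c:2]2[n:7][n:6][cH:8][n:1][n:9]2)cc1.[CH:11]#[CH:10]>>Brc1ccc([C@@:2]23[N:7]=[N:6][C@@H:8]([N:1]=[N:9]2)[CH:10]=[CH:11]3)cc1`. In the larger molecule, `Brc1ccc(-[c:2]2[n:7][n:6][cH:8][n:1][n:9]2)cc1`, C2 carries a para-bromophenyl group and C8 carries a hydrogen. These two carbons belong to one six-membered ring, made of C2, N7, N6, C8, N1 and N9, which holds four nitrogens and two carbons. Going either way round that ring, two nitrogens separate C2 from C8. The partner, `[CH:11]#[CH:10]`, is acetylene, the plain two-carbon alkyne, and its carbons C10 and C11 each carry one hydrogen.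

As drawn, from left to right, this step is a Diels-Alder reaction of an azine with an alkyne.

Two bonds form, C2-C11 and C8-C10, one at each end of the alkyne. In the ring, C2-N7, C2-N9, N1-C8 and N6-C8 each drop to a single bond. N7-N6 and N9-N1 each rise to a double bond. C11-C10, a triple bond in the alkyne, drops to a double bond. What is new in `Brc1ccc([C@:2]23[CH:11]=[CH:10][C@H:8]([N:1]=[N:9]2)[N:6]=[N:7]3)cc1` is a bicyclic skeleton: C2 and C8 are bridgeheads linked by three two-atom bridges, and each of them now bears four single bonds.

Gas phase, electronic energies, barriers from the separated molecules; the geometries come from B3LYP-D3(BJ)/def2-SVP.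

The barrier of this step: 21.6 kcal/mol at B3LYP/def2-SVP; 14.4 kcal/mol at B3LYP-D3(BJ)/def2-SVP; the move, -7.2 kcal/mol.

The median move among 182 steps of its class computed alike is -9.1 kcal/mol; the middle eight tenths reach from -10.9 kcal/mol to -7.2 kcal/mol: this step lies at the upper edge of that span.

A next step of this class computed alike: its barrier at B3LYP/def2-SVP plus the class's median, give or take 1.9 kcal/mol, is what to expect at B3LYP-D3(BJ)/def2-SVP: it held in eight of ten or more of these steps.

With nothing added this step's barriers at B3LYP/def2-SVP and at B3LYP-D3(BJ)/def2-SVP lie 7.2 kcal/mol apart; the sum with the median, 12.5 kcal/mol, is 1.9 kcal/mol off, within the allowance.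

This step does not belong to the 182 steps counted.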